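What can be read off the drawings before any energy is known? The hydrogen member is `N[c:4]1o[n:8][cH:2][cH:7]1`, a five-membered ring in which C4 bears the amino group and is bonded to the ring oxygen, while N8 is bonded to that same oxygen and to C2. The step is `N[c:4]1o[n:8][cH:2][cH:7]1>>N[C:4]12O[N:8]1[CH:2]=[CH:7]2`. C4-N8 forms across the ring, and the product has a three-membered ring fused to a four-membered one. The methyl member, `C[c:2]1[n:8]o[c:4](N)[cH:7]1`, carries a methyl group on C2 where the other carries hydrogen, and goes to `C[C:2]1=[CH:7][C:4]2(N)O[N:8]12`. C2 takes no part in the new bond. It stands next to N8, one of the two atoms that become joined.

What should a group in that place do? The forecaster reasoned that the methyl group would stay clear of the approach of N8 to C4. It expected the effect to come from C2 itself, which would turn from a ring position into an alkene carbon bonded to C7. The forecaster argued that a methyl group should stabilise such a double bond more than it stabilises the ring position. It thought that part of this help would already be felt at the transition state. The methyl member was therefore expected to have the lower barrier, and the gap was expected to be small.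

A convention has to be fixed before any energy can be weighed: barriers are counted from the minimum at the reactant end of the path; unless something else is named they are given in electronic energy, in the gas phase, at ωB97M-V/def2-TZVP//B3LYP-D3(BJ)/def2-SVP. On the order of the two members, the blind forecast that the methyl member would have the lower barrier holds: the barrier in electronic energy above the minimum at the reactant end of the path at ωB97M-V/def2-TZVP//B3LYP-D3(BJ)/def2-SVP in the gas phase for the methyl member, 76.8 kcal/mol, is lower than that for the hydrogen member, 79.0 kcal/mol. How wide is the gap? In the calculation, the barrier in electronic energy above the minimum at the reactant end of the path at ωB97M-V/def2-TZVP//B3LYP-D3(BJ)/def2-SVP in the gas phase of the methyl member lies 2.2 kcal/mol below that of the hydrogen member. The blind forecast of 1.2 kcal/mol for the gap by which the methyl member would lie below the other, both barriers taken in electronic energy above the minimum at the reactant end of the path at ωB97M-V/def2-TZVP//B3LYP-D3(BJ)/def2-SVP in the gas phase, came out 1.0 kcal/mol too small, which counts as a hit.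

What must be known next is where on the path each saddle point stands. For what follows, bond orders are Wiberg bond orders in the IAO basis, at B3LYP-D3(BJ)/def2-SVP. The computed paths show that the transition state is central in both members. The bond to ask about is the new one, and for it the two members are about the same in the C4-N8 distance and the share of its change in bond order that C4-N8 has made, all at the transition state.

Where does the step end in each case? For the end points, the reaction energy in electronic energy between the minima at the two ends of the path at ωB97M-V/def2-TZVP//B3LYP-D3(BJ)/def2-SVP in the gas phase for the methyl member, 67.0 kcal/mol, is lower than that for the hydrogen member, 69.2 kcal/mol.

Does the gap hang on the method used for the energy? With the energy taken from the method of the geometries, the optimised structures yield a barrier of 82.6 kcal/mol in electronic energy above the minimum at the reactant end of the path at B3LYP-D3(BJ)/def2-SVP in the gas phase for the hydrogen member. The other saddle point comes to a barrier of 80.4 kcal/mol in electronic energy above the minimum at the reactant end of the path at B3LYP-D3(BJ)/def2-SVP in the gas phase for the methyl member.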